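`O=[S@:8]1[O:7][CH2:6][CH:3]=[CH:9][C@@H:4]1c1ncco1>>O=[S:8]=[O:7].c1coc(/[CH:4]=[CH:9]/[CH:3]=[CH2:6])n1`

`COC[C@@H:4]1[CH:9]=[CH:3][CH2:6][O:7][S@:8]1=O>>COC/[CH:4]=[CH:9]/[CH:3]=[CH2:6].O=[S:8]=[O:7]`

Read from left to right, both reactions drawn here are of one class: each is a retro-hetero-Diels-Alder loss of sulfur dioxide from a sultine to a diene.

Same core in the oxazol-2-yl member and the methoxymethyl member: a six-membered sultine ring running S8, O7, C6, C3, C9, C4 and back to S8, with a double bond between C3 and C9 and a second oxygen on S8, outside the ring. C6 is a ring methylene; C4 is a ring carbon with one hydrogen. In both reactions two bonds break, C4-S8 and C6-O7, and the ring opens into two molecules. As drawn, C9-C3 drops to a single bond, while C4-C9, C3-C6 and O7-S8 each rise to a double bond. At the transition state the reacting atoms form a ring of six atoms, exo in both members.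

The one changed group sits on C4, an atom that loses its bond to S8. In the oxazol-2-yl member it is a five-membered ring with one nitrogen and one oxygen, bound to C4 through the carbon between those two heteroatoms. In the methoxymethyl member it is a methylene carrying a methoxy group, with the methylene bound to C4. Products: sulfur dioxide, made of S8, O7 and the other oxygen, and an open-chain diene with double bonds at C4-C9 and C3-C6, drawn trans about C4-C9, with C6 as its terminal methylene and the changed group on C4.

The barriers are given at B3LYP-D3(BJ)/def2-SVP, in the gas phase, all of them; a barrier means, for both members, the height above the reactant at its lowest located minimum; a gap is called only where it is larger than 1.0 kcal/mol; one set of geometries, from B3LYP-D3(BJ)/def2-SVP, serves both kinds of energy, and the harmonic frequencies come from there too; for the free energies every molecule counts as an ideal gas at 1 atm and 298.15 K.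

In electronic energy, the oxazol-2-yl member has a barrier of 15.6 kcal/mol and the methoxymethyl member one of 20.7 kcal/mol; between the two lies a gap of 5.1 kcal/mol, the oxazol-2-yl member being the lower.

The oxazol-2-yl member comes to a barrier of 13.7 kcal/mol in free energy, the methoxymethyl member to one of 18.4 kcal/mol: the oxazol-2-yl member has the lower barrier, by 4.7 kcal/mol.

The oxazol-2-yl member's barrier moves by -1.9 kcal/mol from electronic energy to free energy, the methoxymethyl member's by -2.3 kcal/mol; the gap between the two, counted as the methoxymethyl member's barrier less the oxazol-2-yl member's, changes from +5.1 kcal/mol to +4.7 kcal/mol, by 0.4 kcal/mol.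

Across 289 counted pairs of 249 reactions in this class, by size, the median move is 1.9 kcal/mol for a barrier and 0.3 kcal/mol for a gap, and eight gaps of ten move by 0.6 kcal/mol or less; 148 of the pairs have a gap that is called in electronic energy: in free energy the order is kept in 138 of these, turned round in none and too close to call in 10; this pair is one of those counted.

Should a further pair of this class come up, the gap in electronic energy stands for the gap in free energy, give or take 0.6 kcal/mol in eight cases of ten; the barriers themselves move at least twice as far: 1.9 kcal/mol in the median against 0.3 kcal/mol; none of these numbers says how accurate the harmonic treatment is.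

Here the gap moves by 0.4 kcal/mol, which is within the allowance of 0.6 kcal/mol; the pair's order holds: the oxazol-2-yl member has the lower barrier in electronic energy and in free energy.

How often such an estimate holds was counted on some computed cases of the class; for further cases it may hold less often.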